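`CC[C:9](=[O:1])/[CH:4]=[C:3](/C)[O:7][C:5](=O)c1ccccn1`

What does swapping the 2-pyridyl group on C5 for a methoxymethyl group do to this ester migration?

Let us begin with what both reactions share. Each starts from the same open chain: C9 carries an ethyl group and the ketone oxygen O1, C4 links C9 to C3, and C3 carries a methyl group and the oxygen O7. O7 is bonded to the ester carbon C5. In the same step, O1-C5 forms and O7-C5 breaks, and the ester carbon C5 moves from one oxygen to the other. The chain reorganises along with it: C9-C4 rises to a double bond, C3-O7 rises to a double bond, O1-C9 drops to a single bond, and C4-C3 drops to a single bond. The 2-pyridyl case, written out with its reacting atoms labelled, is `CC[C:9](=[O:1])/[CH:4]=[C:3](/C)[O:7][C:5](=O)c1ccccn1>>CC/[C:9]([O:1][C:5](=O)c1ccccn1)=[CH:4]/[C:3](C)=[O:7]`.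

One thing differs: the group on C5, which gives `CC[C:9](=[O:1])/[CH:4]=[C:3](/C)[O:7][C:5](=O)c1ccccn1` in one reaction and `CC[C:9](=[O:1])/[CH:4]=[C:3](/C)[O:7][C:5](=O)COC` in the other. C5 is the atom at which the bond forms and the bond breaks. The varied group therefore sits directly on a reacting atom. That leaves several open questions. Does the barrier change? How far have the two bonds at C5 come at the transition state? What charge do the two oxygens carry there? Where does the step end?

Start with the barrier. For all that comes, barriers are counted from the reactant at its lowest located minimum; unless something else is named they are given in electronic energy, in the gas phase, at ωB97M-V/def2-TZVP//B3LYP-D3(BJ)/def2-SVP. In the calculation, from the 2-pyridyl member to the methoxymethyl member the barrier in electronic energy above the reactant at its lowest located minimum at ωB97M-V/def2-TZVP//B3LYP-D3(BJ)/def2-SVP in the gas phase goes up by 1.6 kcal/mol, from 14.0 kcal/mol to 15.6 kcal/mol.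

Next, the transition states, and a word on terms: by bond order is meant the Wiberg bond order in the IAO basis, by charge the IAO charge, at B3LYP-D3(BJ)/def2-SVP. The group stands on C5, so the bonds to ask about are those at that carbon, the one being made and the one being broken. Set side by side, the two members are about the same in the share of its change in bond order that O1-C5 has made, the share of its change in bond order that O7-C5 has made and the charge on C5, all at the transition state. Within the methoxymethyl member, O1-C5 and O7-C5 are about equally far along at the transition state of the methoxymethyl member. As for the position along the path, the transition state is central in both members.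

Now the two oxygens that share C5 at that point. For the arriving oxygen, the charge on O1 at the transition state of the methoxymethyl member, -0.39 e, is more negative than that at the transition state of the 2-pyridyl member, -0.35 e. The departing oxygen carries -0.35 e on O7 at the transition state of the 2-pyridyl member, set against -0.37 e on O7 at the transition state of the methoxymethyl member.

And where does each reaction finish? The reaction energy in electronic energy between the separate, relaxed molecules of the two sides at ωB97M-V/def2-TZVP//B3LYP-D3(BJ)/def2-SVP in the gas phase for the 2-pyridyl member, 0.2 kcal/mol, and that for the methoxymethyl member, 0.5 kcal/mol, are about the same.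

Put one further pair beside the two barriers from the start: the barrier in electronic energy above the reactant at its lowest located minimum at B3LYP-D3(BJ)/def2-SVP in the gas phase for the 2-pyridyl member, 13.9 kcal/mol, and that for the methoxymethyl member, 14.0 kcal/mol, are about the same.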